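`COC(OC)[SiH2:6][CH2:4]/[CH:7]=[CH:3]/C>>COC(OC)[SiH2:6][C@@H:3](C)[CH:7]=[CH2:4]`

`C/[CH:3]=[CH:7]/[CH2:4][SiH2:6]c1ccc([N+](=O)[O-])cc1>>C[C@H:3]([CH:7]=[CH2:4])[SiH2:6]c1ccc([N+](=O)[O-])cc1`

The two reactions drawn here belong to one class: read from left to right, each is a 1,3-silyl shift of an allylsilane.

Same in both reactions: the reactant is an allylsilane whose silicon atom, Si6, carries two hydrogens and a butenyl chain. In that chain, C4 is the methylene bonded to Si6, C7 and C3 are the two carbons of the double bond, drawn trans, and C3 bears the methyl group. Si6-C3 forms and Si6-C4 breaks. C4-C7 rises to a double bond, and C7-C3 drops to a single bond. Silicon thus ends up at the opposite end of the three-carbon unit.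

The one group that changes is the remaining substituent on Si6. In the dimethoxymethyl member, it is a carbon with one hydrogen and two methoxy groups, bonded to Si6 through that carbon. In the 4-nitrophenyl member, it is a benzene ring bonded to Si6 through a ring carbon, with the nitro group on the opposite ring carbon. In both members, this group sits directly on Si6, the atom that gains one bond and loses another. Each product is a silane in which C3 is a stereocentre carrying Si6, the methyl group, a hydrogen and a vinyl group made of C7 and C4.

The geometries come from B3LYP-D3(BJ)/def2-SVP for both kinds of energy, the harmonic frequencies from the same level; both members' barriers are counted from the reactant at its lowest located minimum; a gap is called only where it is larger than 1.0 kcal/mol; the level and the medium stay the same throughout: B3LYP-D3(BJ)/def2-SVP, in the gas phase; the free energies are for 298.15 K, each molecule taken as an ideal gas at 1 atm.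

In electronic energy, the dimethoxymethyl member has a barrier of 53.4 kcal/mol and the 4-nitrophenyl member one of 48.8 kcal/mol, a gap of 4.6 kcal/mol with the 4-nitrophenyl member as the lower.

The dimethoxymethyl member comes to a barrier of 53.2 kcal/mol in free energy, the 4-nitrophenyl member to one of 49.1 kcal/mol; between the two lies a gap of 4.1 kcal/mol, the 4-nitrophenyl member being the lower.

The dimethoxymethyl member's barrier moves by -0.2 kcal/mol from electronic energy to free energy, the 4-nitrophenyl member's by +0.3 kcal/mol; the gap, the 4-nitrophenyl member's barrier less the dimethoxymethyl member's, goes from -4.6 kcal/mol to -4.1 kcal/mol: a move of 0.5 kcal/mol.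

For the 245 pairs counted in this class, which 186 reactions make up, the median size of a barrier's move is 0.4 kcal/mol, that of a gap's move 0.3 kcal/mol; 0.6 kcal/mol or less is the move of eight gaps in ten; counted over the 158 pairs whose gap is called in electronic energy: the same order in free energy in 145, the other order in none, too close to call in 13; this pair is among those counted.

Turning to a further pair of the class, what the gap is in electronic energy serves as the estimate in free energy, and eight of ten stay within 0.6 kcal/mol of that; the barriers themselves move somewhat further: 0.4 kcal/mol in the median against 0.3 kcal/mol, less than twice as far; these numbers are on the change of the kind of energy alone, not on how true the harmonic treatment is.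

This pair's own move of the gap, 0.5 kcal/mol, lies within the 0.6 kcal/mol that covers eight cases of ten; the 4-nitrophenyl member has the lower barrier in electronic energy and in free energy alike: the order holds.

How often such an estimate holds was counted on some computed cases of the class; for further cases it may hold less often.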